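`C1CC1/[CH:3]=[CH:1]/[CH:5]=[CH2:8].N#C/[CH:6]=[CH:2]\C#N`

C8-C6 and C3-C2 are the bonds to be made in `C1CC1/[CH:3]=[CH:1]/[CH:5]=[CH2:8].N#C/[CH:6]=[CH:2]\C#N>>N#C[C@@H:6]1[CH2:8][CH:5]=[CH:1][C@H:3](C2CC2)[C@@H:2]1C#N`. As drawn, from left to right, this step is a Diels-Alder reaction.

What are the two molecules? One is an open-chain diene with four carbons in a row, C3, C1, C5 and C8, and double bonds between C3 and C1 and between C5 and C8. C8 is a methylene end. C3 bears a cyclopropyl group and one hydrogen, and the double bond at C3 is drawn trans. The other is the dienophile, an alkene of two carbons: C6 and C2 share a double bond, each bears one cyano group and one hydrogen, and the two cyano groups stand cis.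

Which bonds change? C8-C6 forms between the methylene end of the diene and one alkene carbon. C3-C2 forms between the substituted end of the diene and the other alkene carbon. No bond breaks outright. C1-C3, C8-C5 and C6-C2 each drop to a single bond, and C5-C1 rises to a double bond.

What is new in the product? A cyclohexene ring stands closed, and C3, C2 and C6 are its three stereocentres, with the cyclopropyl group on C3 and a cyano group on each of C2 and C6.

In this class two molecules meet at the saddle point; level, geometries and harmonic frequencies: B3LYP-D3(BJ)/def2-SVP; ideal gases, 298.15 K, 1 atm each; barriers count from the separated molecules. Zero-point energy, thermal enthalpy and entropy all change on the way up; the first two changes, and minus the temperature times the third, make the electronic barrier a free energy of activation. The electronic barrier of this step, 9.2 kcal/mol, becomes 24.1 kcal/mol in free energy: the correction amounts to +14.9 kcal/mol. +13.9 kcal/mol is the entropy term by itself: where two molecules moved and turned freely, one unit does so at the saddle point, and the rest has become vibration. Four in five of 3,917 counted steps of the class show a correction from +14.2 kcal/mol to +15.8 kcal/mol, median +15.0 kcal/mol; this step's correction lies inside that range. Adding 15.0 kcal/mol to the electronic barrier of each of these steps gave the one in free energy to within 0.8 kcal/mol in at least four cases in five: the margin to keep. Checked on this step itself: 24.2 kcal/mol from the rule, 24.1 kcal/mol from the calculation, a distance of 0.1 kcal/mol, inside the margin.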